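`CCC(=O)[N-:9][N+:5](C)=[CH2:6].FC(F)(F)[C:7]#[CH:1]>>CCC(=O)[N:9]1[N:5](C)[CH2:6][CH:1]=[C:7]1C(F)(F)F`

`CCC(=O)[N-:9][N+:5](C)=[CH2:6].C[C:7]#[CH:1]>>CCC(=O)[N:9]1[N:5](C)[CH2:6][CH:1]=[C:7]1C`

Read from left to right, both reactions drawn here are of one class: each is a 1,3-dipolar cycloaddition of an azomethine imine to an alkyne.

Common to the trifluoromethyl member and the methyl member is the azomethine imine `[CH2:6]=[N+:5](C)[N-:9]C(=O)CC`. In this molecule, N5 carries a positive formal charge, a methyl group and a double bond to the methylene carbon C6. N9, bonded to N5, carries a negative formal charge and a propanoyl group. The partner in each reaction is a terminal alkyne, in which C1 bears a hydrogen and is triply bonded to C7. In both members two bonds form, C6-C1 and N9-C7, and no bond breaks. C6-N5 drops to a single bond, and C1-C7 drops to a double bond. N5 and N9 stay bonded, so a five-membered ring closes through N9, N5, C6, C1 and C7. The one change is the group on C7: a trifluoromethyl group in `[CH:1]#[C:7]C(F)(F)F` and a methyl group in `[CH:1]#[C:7]C`. This group sits directly on a reacting atom, the alkyne carbon that takes on the new bond to N9. The products, `CCC(=O)[N:9]1[C:7](C(F)(F)F)=[CH:1][CH2:6][N:5]1C` and `CCC(=O)[N:9]1[C:7](C)=[CH:1][CH2:6][N:5]1C`, are neutral; in each ring the varied group stands on C7, next to N9, and C1 keeps its hydrogen.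

A barrier means, for both members, the height above the separated molecules; each structure is optimised at B3LYP-D3(BJ)/def2-SVP, and the harmonic frequencies are computed on it at the same level; every barrier below is computed at B3LYP-D3(BJ)/def2-SVP in the gas phase; two barriers that lie 1.0 kcal/mol or less apart count as too close to call; a free energy here means 298.15 K and an ideal gas at 1 atm for every molecule; two freely moving molecules have become one body at the saddle point, which trades translation and rotation for vibration, and the free energy counts this trade where the electronic energy does not.

In electronic energy one finds a barrier of 4.0 kcal/mol for the trifluoromethyl member and of 8.6 kcal/mol for the methyl member, a gap of 4.6 kcal/mol with the trifluoromethyl member as the lower.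

The trifluoromethyl member comes to a barrier of 17.7 kcal/mol in free energy, the methyl member to one of 21.7 kcal/mol; between the two lies a gap of 4.0 kcal/mol, the trifluoromethyl member being the lower.

The barriers move by +13.7 kcal/mol for the trifluoromethyl member and by +13.1 kcal/mol for the methyl member between electronic energy and free energy; the methyl member's barrier less the trifluoromethyl member's makes a gap of +4.6 kcal/mol before the change and of +4.0 kcal/mol after, a move of 0.6 kcal/mol.

Among 99 counted pairs that 121 reactions of the class form, a barrier's move has a median size of 13.4 kcal/mol, a gap's move one of 0.6 kcal/mol, and eight of ten gaps move by no more than 1.1 kcal/mol; of the 71 pairs whose gap is called in electronic energy, the order in free energy is the same in 62, the reverse in none and too close to call in 9; this pair is one of those counted.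

For a further pair of this class, the gap in electronic energy carries over to free energy as it is, within 1.1 kcal/mol in eight cases of ten; a barrier by itself moves by 13.4 kcal/mol in the median, at least twice as far as a gap (0.6 kcal/mol); the 1.1 kcal/mol comes from the spread of the gaps' moves and says nothing of the error of the harmonic treatment.

The gap of this pair moves by 0.6 kcal/mol, which lies within the 1.1 kcal/mol that covers eight cases of ten; the trifluoromethyl member has the lower barrier in electronic energy and in free energy alike: the order holds.

How often such an estimate holds was counted on some computed cases of the class; for further cases it may hold less often.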